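I start with the drawing: `FC(F)(F)[C:5]#[N+:3][N-:6][CH:7]=[CH2:9]>>FC(F)(F)[C:5]1=[N:3][N:6]=[CH:7][CH2:9]1`. A trifluoromethyl group sits on C5. C5 is bonded to N3, N3 to N6, and N6 carries the vinyl group, C7 and then its methylene end C9. N3 bears the formal plus charge and N6 the formal minus charge. On the right I count a ring of five atoms: C5, N3, N6, C7 and C9. So C5-C9 has to form. C5-N3 is drawn triple on the left and double on the right. N6-C7 rises to a double bond. C7-C9 drops to a single bond.

The step drawn here, read from left to right, is a 1,5-electrocyclisation of an N-vinyl nitrile imine.

Now the geometry. The saddle point and the minima on both sides were optimised at B3LYP-D3(BJ)/def2-SVP. Every other level is a single point on those geometries.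

My questions are plain. How high is the barrier to closing C5-C9? How far does that number differ from level to level? What does the reaction energy come to at each level?

I fix my reference now: barriers are counted from the minimum at the reactant end of the path; unless something else is named they are given in electronic energy, in the gas phase, at B3LYP-D3(BJ)/def2-SVP. At the geometry's own level I find a barrier of 17.8 kcal/mol in electronic energy above the minimum at the reactant end of the path at B3LYP-D3(BJ)/def2-SVP in the gas phase. I take the dispersion term away and find a barrier of 19.0 kcal/mol in electronic energy above the minimum at the reactant end of the path at B3LYP/def2-SVP//B3LYP-D3(BJ)/def2-SVP in the gas phase. Then I put that term back and change the basis set, which gives a barrier of 17.2 kcal/mol in electronic energy above the minimum at the reactant end of the path at B3LYP-D3(BJ)/def2-TZVP//B3LYP-D3(BJ)/def2-SVP in the gas phase. Three further levels remain, and I take them by basis set. I open with a barrier of 16.0 kcal/mol in electronic energy above the minimum at the reactant end of the path at M06-2X/6-31G(d)//B3LYP-D3(BJ)/def2-SVP in the gas phase. Then comes a barrier of 16.5 kcal/mol in electronic energy above the minimum at the reactant end of the path at M06-2X/6-311+G(d,p)//B3LYP-D3(BJ)/def2-SVP in the gas phase. The third is a barrier of 17.9 kcal/mol in electronic energy above the minimum at the reactant end of the path at M06-2X/def2-TZVP//B3LYP-D3(BJ)/def2-SVP in the gas phase.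

Now the reaction energy, in the same order of levels. I begin with a -41.0 kcal/mol reaction energy in electronic energy between the minima at the two ends of the path at B3LYP-D3(BJ)/def2-SVP in the gas phase. Next I note a -39.9 kcal/mol reaction energy in electronic energy between the minima at the two ends of the path at B3LYP/def2-SVP//B3LYP-D3(BJ)/def2-SVP in the gas phase. Then comes a -41.5 kcal/mol reaction energy in electronic energy between the minima at the two ends of the path at B3LYP-D3(BJ)/def2-TZVP//B3LYP-D3(BJ)/def2-SVP in the gas phase. After that I write down a -52.4 kcal/mol reaction energy in electronic energy between the minima at the two ends of the path at M06-2X/6-31G(d)//B3LYP-D3(BJ)/def2-SVP in the gas phase. The next entry is a -50.8 kcal/mol reaction energy in electronic energy between the minima at the two ends of the path at M06-2X/6-311+G(d,p)//B3LYP-D3(BJ)/def2-SVP in the gas phase. I close that row with a -48.9 kcal/mol reaction energy in electronic energy between the minima at the two ends of the path at M06-2X/def2-TZVP//B3LYP-D3(BJ)/def2-SVP in the gas phase.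

Now I set each level against the geometry's own level. The dispersion term gets its own line. At B3LYP-D3(BJ)/def2-SVP, in electronic energy, the D3(BJ) dispersion term lowers the barrier, counted from the minimum at the reactant end of the path, by 1.2 kcal/mol. Now the basis set, with that term kept: in electronic energy in the gas phase, the change from B3LYP-D3(BJ)/def2-SVP to B3LYP-D3(BJ)/def2-TZVP//B3LYP-D3(BJ)/def2-SVP moves the barrier, counted from the minimum at the reactant end of the path, by 0.6 kcal/mol, which counts as about the same. I turn to the three remaining levels in the same order. In electronic energy in the gas phase, the change from B3LYP-D3(BJ)/def2-SVP to M06-2X/6-31G(d)//B3LYP-D3(BJ)/def2-SVP lowers the barrier, counted from the minimum at the reactant end of the path, by 1.8 kcal/mol. Next, in electronic energy in the gas phase, the change from B3LYP-D3(BJ)/def2-SVP to M06-2X/6-311+G(d,p)//B3LYP-D3(BJ)/def2-SVP lowers the barrier, counted from the minimum at the reactant end of the path, by 1.3 kcal/mol. Finally, in electronic energy in the gas phase, the change from B3LYP-D3(BJ)/def2-SVP to M06-2X/def2-TZVP//B3LYP-D3(BJ)/def2-SVP moves the barrier, counted from the minimum at the reactant end of the path, by 0.1 kcal/mol, which counts as about the same.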